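`C[C:8]1(C)[CH:7]=[CH:4][CH:6]=[CH:9][S:1]1>>C[C:8](C)=[CH:7]/[CH:4]=[CH:6]\[CH:9]=[S:1]`

`COC(=O)O[C:7]1=[CH:4][CH:6]=[CH:9][S:1][C:8]1(C)C>>COC(=O)O[C:7](/[CH:4]=[CH:6]\[CH:9]=[S:1])=[C:8](C)C`

As drawn, from left to right, either reaction is a six-electron ring opening of a 2H-thiopyran, in which the bond from sulfur to the saturated ring carbon breaks, to an open-chain thiocarbonyl compound with a cis middle double bond.

Same in the hydrogen member and the methoxycarbonyloxy member: the ring skeleton and the two methyl groups on C8. Each reactant is a six-membered ring of one sulfur and five carbons. Going round from sulfur, the ring reads S1, C9, C6, C4, C7, C8, and closes back onto S1. C8 is the saturated ring carbon, and the ring's drawn double bonds are C6-C9 and C7-C4. In both members S1-C8 breaks, and no new bond forms between separate atoms. S1-C9 rises to a double bond, C8-C7 rises to a double bond and C4-C6 rises to a double bond, while C7-C4 drops to a single bond and C6-C9 drops to a single bond. The one change is the group on C7: a hydrogen in the hydrogen member, a methoxycarbonyloxy group in the methoxycarbonyloxy member, attached through an oxygen. C7 is no end of the breaking bond, but it is bonded directly to C8, which is. Each product is an open chain, with S1 doubly bonded to C9 at one end and C8, still carrying its two methyl groups, doubly bonded to C7 at the other. The changed group remains on C7.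

Every barrier below is computed at B3LYP-D3(BJ)/def2-SVP in the gas phase; which barrier is the lower is said only for gaps over 1.0 kcal/mol; the geometries come from B3LYP-D3(BJ)/def2-SVP for both kinds of energy, the harmonic frequencies from the same level; a barrier means, for both members, the height above the reactant at its lowest located minimum; a zero-point-corrected energy holds the electronic energy and the zero-point energy of the harmonic vibrations.

In electronic energy the calculation gives 22.6 kcal/mol for the hydrogen member and 23.8 kcal/mol for the methoxycarbonyloxy member: the two lie 1.2 kcal/mol apart, and the hydrogen member has the lower barrier.

The barriers in the zero-point-corrected energy are 21.3 kcal/mol for the hydrogen member and 22.2 kcal/mol for the methoxycarbonyloxy member: 0.9 kcal/mol apart, and so too close to call.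

From electronic energy to the zero-point-corrected energy the hydrogen member's barrier moves by -1.3 kcal/mol and the methoxycarbonyloxy member's by -1.6 kcal/mol; taken as the methoxycarbonyloxy member's barrier less the hydrogen member's, the gap is +1.2 kcal/mol in electronic energy and +0.9 kcal/mol in the zero-point-corrected energy, a move of 0.3 kcal/mol.

Across 263 counted pairs of 242 reactions in this class, the sizes of the moves have these medians: 1.3 kcal/mol for a barrier, 0.1 kcal/mol for a gap; for eight of ten gaps the move is 0.2 kcal/mol or less; of the 160 pairs whose gap is called in electronic energy, the order in the zero-point-corrected energy is the same in 158, the reverse in none and too close to call in 2; this pair is among those counted.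

When a further pair of the class is taken up, the gap in the zero-point-corrected energy is estimated as the gap in electronic energy, plus or minus 0.2 kcal/mol in eight cases of ten; against a gap's 0.1 kcal/mol, a barrier's own median move is 1.3 kcal/mol: twice as much or more; these numbers leave aside how near the harmonic treatment comes to the truth.

This pair's gap moves by 0.3 kcal/mol, beyond the allowance of 0.2 kcal/mol; the pair's order, called in electronic energy, comes too close to call in the zero-point-corrected energy.

How often such an estimate holds was counted on some computed cases of the class; for further cases it may hold less often.

Outside that comparison, on the same geometries, the more reliable ωB97M-V/def2-TZVP gives electronic barriers of 30.9 kcal/mol for the hydrogen member and 31.3 kcal/mol for the methoxycarbonyloxy member.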